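Question: by which paths can `C/[CH:6]=[CH:1]/[CH:9]=[CH:8]/Cl` and `COC(=O)OC[CH:5]=[O:7]` join into a ring of six atoms, and what barrier does each path show?

All four paths share their partners and the outline of their bond changes. The diene `C/[CH:6]=[CH:1]/[CH:9]=[CH:8]/Cl` carries a chlorine on C8 and a methyl group on C6, with C1 and C9 as its inner carbons. The aldehyde `COC(=O)OC[CH:5]=[O:7]` offers its carbonyl, C5 and O7, with the carbonate side chain on C5. In each path one end of the diene bonds to C5, the other end bonds to O7, and the ring closes in the same step. C5-O7 drops to a single bond, C9-C1 rises to a double bond, and C8-C9 and C1-C6 drop to single bonds.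

The fork is a matter of orientation and of name. On path 3 and path 4, C8 bonds to C5 and C6 bonds to O7: `C/[CH:6]=[CH:1]/[CH:9]=[CH:8]/Cl.COC(=O)OC[CH:5]=[O:7]>>COC(=O)OC[C@H:5]1[C@@H:8](Cl)[CH:9]=[CH:1][C@@H:6](C)[O:7]1`. On path 1 and path 2 the ends swap, with C6 bonding to C5 and C8 bonding to O7: `C/[CH:6]=[CH:1]/[CH:9]=[CH:8]/Cl.COC(=O)OC[CH:5]=[O:7]>>COC(=O)OC[C@H:5]1[C@@H:6](C)[CH:1]=[CH:9][C@@H:8](Cl)[O:7]1`. Within each orientation the name divides the pair: path 3 and path 1 go endo, path 4 and path 2 go exo. The products are `COC(=O)OC[C@@H]1O[C@H](C)C=C[C@@H]1Cl` on path 3, `COC(=O)OC[C@@H]1O[C@@H](C)C=C[C@H]1Cl` on path 4, `COC(=O)OC[C@@H]1O[C@H](Cl)C=C[C@@H]1C` on path 1 and `COC(=O)OC[C@H]1O[C@H](Cl)C=C[C@@H]1C` on path 2.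

How far have the two new bonds come at each transition state? How high is each barrier? What sets the transition states apart?

Start with the bonds, where the bond orders are of Wiberg's kind, in the IAO basis and the charges are IAO charges, at B3LYP-D3(BJ)/def2-SVP. On the endo path with C8 bonding to C5, C8-C5 has made 50% of its change in bond order at the transition state of path 3, and C6-O7 has made 34% of its change in bond order. Its exo partner shows the same pair of bonds: C8-C5 has made 49% of its change in bond order at the transition state of path 4, and C6-O7 has made 35% of its change in bond order. In the swapped orientation, C6-C5 has made 53% of its change in bond order at the transition state of path 1, and C8-O7 has made 29% of its change in bond order. The exo path of that orientation comes to this: C6-C5 has made 51% of its change in bond order at the transition state of path 2, and C8-O7 has made 33% of its change in bond order.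

Now the heights, for which unless something else is named, an energy here is an electronic energy at ωB97M-V/def2-TZVP on geometries from B3LYP-D3(BJ)/def2-SVP in the gas phase and a barrier is counted from the separated molecules. In rising order of the barrier in electronic energy above the separated molecules at ωB97M-V/def2-TZVP//B3LYP-D3(BJ)/def2-SVP in the gas phase: path 3, 19.8 kcal/mol, and path 4, 20.8 kcal/mol, about the same; path 1, 22.7 kcal/mol; path 2, 23.9 kcal/mol.

Within the orientation that joins C8 to C5, the barrier in electronic energy above the separated molecules at ωB97M-V/def2-TZVP//B3LYP-D3(BJ)/def2-SVP in the gas phase of path 4 and that of path 3 lie 0.9 kcal/mol apart, which counts as about the same. Path 3 and path 4 lie too close to name a winner. Between the two endo paths, the barrier in electronic energy above the separated molecules at ωB97M-V/def2-TZVP//B3LYP-D3(BJ)/def2-SVP in the gas phase of path 3 lies 2.9 kcal/mol below that of path 1. Setting path 2 beside path 3, the barrier in electronic energy above the separated molecules at ωB97M-V/def2-TZVP//B3LYP-D3(BJ)/def2-SVP in the gas phase of path 3 lies 4.1 kcal/mol below that of path 2.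

What separates the transition states? Where does each one stand along its path? The transition state is central in all four paths. Which new bond has come further in the orientation that joins C6 to C5? At the transition state of path 1, C6-C5 is further along than C8-O7, and at the transition state of path 2, C6-C5 is further along than C8-O7.

Next, the two sides of each reaction. In rising order of the reaction energy in electronic energy between the separate, relaxed molecules of the two sides at ωB97M-V/def2-TZVP//B3LYP-D3(BJ)/def2-SVP in the gas phase: path 2, -31.9 kcal/mol; path 3, -30.4 kcal/mol; path 4, -29.1 kcal/mol, and path 1, -28.9 kcal/mol, about the same.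

What charges do the two ends of the diene carry at the transition states? Path 3 has C8 with a charge of -0.16 e at the transition state of path 3 and C6 with a charge of 0.04 e. Path 4 has C8 with a charge of -0.17 e at the transition state of path 4 and C6 with a charge of 0.04 e. Path 1 has C6 with a charge of -0.13 e at the transition state of path 1 and C8 with a charge of -0.02 e. Path 2 has C6 with a charge of -0.14 e at the transition state of path 2 and C8 with a charge of -0.01 e.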